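How far along its path does the saddle point of this step between an amine borane and formaldehyde lie, and where does that stand among steps of its kind?

Let us start at the reactant end of the path, where every bond is still as drawn on the left of this reaction: `COC[NH+:4](COC)[BH3-:7].[CH2:1]=[O:8]>>COC[N:4](COC)[BH2:7].[CH3:1][OH:8]`. As drawn, from left to right, this step is a transfer of two hydrogens from an amine borane to a carbonyl group.

Two molecules stand on the left. The amine borane is `[BH3-:7][NH+:4](COC)COC`, and the atoms to watch in it are N4, H4, B7 and H7. N4 has four neighbours, namely H4, B7 and two methoxymethyl groups, and as drawn it bears a formal positive charge. B7 has N4, H7 and two other hydrogens as its neighbours, and as drawn it bears a formal negative charge. Each methoxymethyl group is joined to N4 through a methylene carbon. That carbon is joined to an ether oxygen, and the oxygen carries a methyl group. Both carbons next to N4 therefore carry an oxygen. The partner is formaldehyde, `[CH2:1]=[O:8]`. Its C1 carries two hydrogens and a double bond to O8, and O8 has C1 as its one neighbour.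

Now read across to the right. Two bonds form, H4-O8 and H7-C1. Two bonds break, H4-N4 and B7-H7. The hydrogen that sat on nitrogen ends on oxygen, and the hydrogen that sat on boron ends on carbon. C1-O8 drops to a single bond. These four forming and breaking bonds are the ones to watch along the path.

At the product end, one molecule is methanol, `[CH3:1][OH:8]`, in which C1 carries three hydrogens and O8 carries the former H4. The other is the aminoborane `[BH2:7][N:4](COC)COC`. Its N4 has three neighbours, B7 and the two methoxymethyl groups, and its B7 has three neighbours, N4 and two hydrogens. Both atoms are neutral as drawn. Nitrogen and boron stay connected on both sides of the drawing, and the two methoxymethyl groups stand on N4 at both ends.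

Counted from the complex of the two partners, the energies are electronic, at B3LYP-D3(BJ)/def2-SVP in the gas phase; how far a bond has come is measured by the share made of its change in Wiberg bond order from end to end of the path. 4.8 kcal/mol up to the saddle point, -30.8 kcal/mol from end to end of the path. At the saddle point H4-O8 measures 1.45 Å (bond order 0.23), H7-C1 measures 1.37 Å (bond order 0.45), H4-N4 measures 1.11 Å (bond order 0.65) and B7-H7 measures 1.38 Å (bond order 0.50). On the mean the four forming and breaking bonds have come 35% of their way at the saddle point; the 97 steps of its class computed alike show a median of 38%, eight of ten between 35% and 41%: this step lies at the lower edge of that span. Up to a reaction energy of -15.3 kcal/mol, their median, these steps make up the more downhill half, with saddle points at a median of 38%; the other half at 39%: in this class the two halves do not part clearly; this step is of the more downhill half. Three classes computed alike, in the order of their median reaction energies, each with that median and with the median of how far the bonds have come at its saddle points: a 1,3-dipolar cycloaddition of a sulfine (a thiocarbonyl oxide) to an alkyne, 405 steps: -57.5 kcal/mol, 30%; this step's class, 97 steps: -15.3 kcal/mol, 38%; a retro-hetero-Diels-Alder loss of carbon dioxide from a 3,6-dihydro-2-pyranone to a diene, 409 steps: -0.4 kcal/mol, 53%. At the more reliable ωB97M-V/def2-TZVP the median reaction energy for the 1,3-dipolar cycloaddition of a sulfine to an alkyne would be about -50 kcal/mol in place of -57.5 kcal/mol.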